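`CC(=O)[C:8]#[N+:9][N-:5]C.N#C[C:2]#[CH:3]`

An acetyl group sits on C8 and a methyl group on N5 in the reaction `CC(=O)[C:8]#[N+:9][N-:5]C.N#C[C:2]#[CH:3]>>CC(=O)[c:8]1[n:9][n:5](C)[cH:3][c:2]1C#N`. In the other reactant, a cyano group sits on C2 and a hydrogen on C3.

What joins the three atoms of the chain? C8 is triply bonded to N9, which carries a formal positive charge, and N9 is singly bonded to N5, which carries a formal negative charge. The two ends of this chain are C8 and N5, and each holds one group. N9, in the middle, holds none.

What does the other molecule bring? It brings two carbons, C2 and C3, joined by a triple bond, and each of them holds one group as well.

Which end meets which? The product as drawn settles this: C8 is bonded to C2, and N5 is bonded to C3. The acetyl and cyano groups therefore stand on neighbouring ring carbons, and the methyl-bearing N5 stands next to C3, which keeps its hydrogen.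

How many bonds form, and what ring results? Two bonds form, C8-C2 and N5-C3, and none breaks. The product has a five-membered ring of three carbons and two adjacent nitrogens. Read round, its atoms are C8, N9, N5, C3 and C2. The chain supplies three of them and the triple bond supplies two.

What becomes of everything else? Every atom of both reactants is present in the product, and each group stays on the atom that held it. The product is drawn with no formal charges, so the plus on N9 and the minus on N5 are gone. C8-N9 and C2-C3, both triple as drawn, are bonds of the ring in the product.

How high is the barrier on the way to this ring?

No structure was relaxed in a solvent: each number there rests on single points at the gas-phase geometries and is set against the gas phase; energies are electronic, at B3LYP-D3(BJ)/def2-SVP, the barrier counted from the complex of the two partners; 0.5 kcal/mol or less counts as about the same. For this step the calculation finds a barrier of 7.8 kcal/mol in the gas phase.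

In acetonitrile the conductor-like model lowers the barrier by 0.7 kcal/mol and SMD lowers it by 0.9 kcal/mol. In toluene the conductor-like model lowers the barrier by 0.3 kcal/mol and SMD lowers it by 0.3 kcal/mol: both count as about the same as in the gas phase. In the conductor-like model the barrier comes out about the same in acetonitrile and in toluene: 0.4 kcal/mol apart.

By charge is meant the IAO charge. The labelled atoms as drawn are C8, N9, N5, C2 and C3; at them the new bonds C8-C2 and N5-C3 form, and the triple bonds C8-N9 and C2-C3 lose bond order. At the transition state the labelled atoms bear 0.13 e less charge, signs aside, than at the reactant end of the path. Take 100 steps computed alike whose labelled atoms bear over 0.10 e less charge, signs aside, at the transition state: acetonitrile in the conductor-like model lowers the barrier in 31 of them, leaves it about the same in 36 and raises it in 33; this step is among the 31 with the lower barrier; in SMD acetonitrile lowers this step's barrier.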